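A forecaster's first thought on seeing `C[c:7]1[n:2][n:9][n:6](-c2ccc(F)cc2)[n:8]1>>C[C:7]#[N+:8][N-:6]c1ccc(F)cc1.[N:2]#[N:9]` would be of the price of opening the ring, set against the gain of a nitrogen-nitrogen triple bond. As drawn, from left to right, this step is a loss of dinitrogen from a 2,5-disubstituted tetrazole to a nitrile imine. The drawing is a five-membered ring of C7, N2, N9, N6 and N8, with the methyl group on C7 and the fluorophenyl group on N6. C7-N2 and N6-N9 break in the same step, N2 and N9 leave as dinitrogen, and C7, N8 and N6 stay joined as the nitrile imine, with C7-N8 rising to a triple bond.

What has to be settled from this drawing alone? The height of the climb, the stretch of each breaking bond, and the place of the saddle point on the path. The forecaster reasoned that no bond forms here, so that the saddle point should gain nothing from new bonding. The barrier should then be the cost of disturbing the ring, only partly repaid by the growing nitrogen-nitrogen triple bond. The forecaster expected the aryl group on N6 and the methyl group on C7 to soften that cost somewhat. The forecaster judged the carbon-nitrogen bond to be the weaker and the more polarizable of the two, with its cleavage assisted by the methyl group, but was mistaken about its strength, as the nitrogen-nitrogen bond is the weaker. On the forecaster's premise, C7-N2 should stretch the more, and N6-N9 should stay the shorter of the two. The forecaster assumed an overall energy change close to neutral, with the cost of the ring set against the triple bond. The transition state should then sit midway along the path.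

Each of these claims needs its number, and a height needs its terms: barriers are counted from the minimum at the reactant end of the path; unless something else is named they are given in electronic energy, in the gas phase, at ωB97X-D/def2-TZVP//B3LYP-D3(BJ)/def2-SVP. For this ring the calculation gives a barrier in electronic energy above the minimum at the reactant end of the path at ωB97X-D/def2-TZVP//B3LYP-D3(BJ)/def2-SVP in the gas phase that comes to 46.9 kcal/mol. The blind forecast of 40.0 kcal/mol for the barrier in electronic energy above the minimum at the reactant end of the path at ωB97X-D/def2-TZVP//B3LYP-D3(BJ)/def2-SVP in the gas phase came out 6.9 kcal/mol too low. How do the two ends of the path compare? The step carries a 21.3 kcal/mol reaction energy in electronic energy between the minima at the two ends of the path at ωB97X-D/def2-TZVP//B3LYP-D3(BJ)/def2-SVP in the gas phase. At this level, the step is more uphill than the forecaster's guess of an energy change close to neutral.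

Next comes the stretch, one bond at a time. The optimised structures have C7-N2 at 1.36 Å at the reactant end of the path and C7-N2 at 1.78 Å at the transition state. The forecast of 2.10 Å for C7-N2 came out 0.32 Å too long. The other breaking bond needs the same check, and here the computed structures have N6-N9 at 1.33 Å at the reactant end of the path and N6-N9 at 2.20 Å at the transition state. The forecast of 1.95 Å for N6-N9 came out 0.25 Å too short.

Does the path pause anywhere on the way? The path runs in one stage. To place the saddle point on that path, lengths have to give way to bond orders, and charges are IAO charges and bond orders are Wiberg bond orders in the IAO basis, at B3LYP-D3(BJ)/def2-SVP. The two breaking bonds show a C7-N2 bond order of 0.54 at the transition state and an N6-N9 bond order of 0.30. The bonds that stay show a C7-N8 bond order of 1.90 and an N9-N2 bond order of 2.52. How much of the whole change do the breaking bonds have behind them at that point? C7-N2 stands at 60% of its change in bond order, and N6-N9 stands at 77% of its change in bond order. On average the two breaking bonds stand at 68% of their change in bond order. The blind forecast that the transition state would be central does not hold: the transition state is late.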